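In `C[C:8](C)=[O+:5][O-:3].C[NH:4]Cc1ccco1>>C[C:8](C)([O:5][OH:3])[N:4](C)Cc1ccco1` you have to make C8-N4 and O3-H4, and you have to break N4-H4. As drawn, from left to right, this step is an addition of an N-H bond across a carbonyl oxide. Partner A is `C[C:8](C)=[O+:5][O-:3]`, which bears O3, O5 and C8, and partner B is `C[NH:4]Cc1ccco1`, which bears N4 and H4.

What sits on the reacting atoms? Look at the left side of the drawing. C8 carries two methyl groups and a double bond to O5, and O5 bears the formal plus charge. O3, the end oxygen, bears the formal minus charge. N4 carries a methyl group, H4 and a methylene link to a five-membered ring with one oxygen in it. Now look at the right side: C8-O5 drops to a single bond, and H4 has moved to O3, the end of a chain that runs from C8 through both oxygens.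

That leaves you with some open questions. Which partner gives electrons to which? Do the two new bonds grow at one pace? Where on the path does the saddle point lie? And how high is it?

Start with the electrons. You can pair the frontier orbitals in two ways, and the gap from the HOMO of partner A to the LUMO of partner B at B3LYP-D3(BJ)/def2-SVP, 6.2 eV, is larger than the gap from the HOMO of partner B to the LUMO of partner A at B3LYP-D3(BJ)/def2-SVP, 4.4 eV. Next, look at the atoms themselves, and here you need a word on terms: the bond orders are of Wiberg's kind, in the IAO basis and the charges are IAO charges, at B3LYP-D3(BJ)/def2-SVP. Take the nitrogen: you find a charge of -0.40 e on N4 at the reactant end of the path, and beside it a charge of -0.29 e on N4 at the transition state. Now the end oxygen: there you find a charge of -0.50 e on O3 at the reactant end of the path, and beside it a charge of -0.54 e on O3 at the transition state.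

Now go to the saddle point itself. The optimised structure has lengths of 2.10 Å for C8-N4 and 1.75 Å for O3-H4 and 1.06 Å for N4-H4. What was the breaking bond like at the start? You had N4-H4 measuring 1.03 Å at the reactant end of the path.

Which of the two new bonds has come further? C8-N4 is further along than O3-H4 at the transition state. In numbers, C8-N4 has made 31% of its change in bond order at the transition state, and O3-H4 has made 12% of its change in bond order. And the bond that has to break? At the transition state, O3-H4 and N4-H4 are about equally far along. What about the double bond of the drawing? The saddle point has C8-O5 with a bond order of 1.34 at the transition state. Where does that place the structure on the path? The three forming and breaking bonds have made 19% of their change in bond order on average, and the saddle point is early.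

Now for the height, and first the convention: unless something else is named, an energy here is an electronic energy at ωB97M-V/def2-TZVP on geometries from B3LYP-D3(BJ)/def2-SVP in the gas phase and a barrier is counted from the separated molecules. The calculation gives a barrier of -7.5 kcal/mol at ωB97M-V/def2-TZVP//B3LYP-D3(BJ)/def2-SVP in the gas phase, in electronic energy, above the separated molecules. Beside it stands a barrier of 2.3 kcal/mol at ωB97M-V/def2-TZVP//B3LYP-D3(BJ)/def2-SVP in the gas phase, in electronic energy, above the complex of the two partners. The separated molecules first bind to a complex that lies 9.8 kcal/mol below them; the saddle point lies above that complex and below the separated molecules: hence the minus sign.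

Where does the step end? You arrive at `CN(Cc1ccco1)C(C)(C)OO`, with a reaction energy of -42.8 kcal/mol at ωB97M-V/def2-TZVP//B3LYP-D3(BJ)/def2-SVP in the gas phase, in electronic energy, between the separate, relaxed molecules of the two sides.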